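`CC[C:7](C)=[N+:2]=[N-:6].O=C[CH:4]=[CH2:3]`

Start with the bonds. Two new bonds have to be made, C7-C4 and N6-C3. Nothing has to be broken outright.

Here is the whole step with its labels: `CC[C:7](C)=[N+:2]=[N-:6].O=C[CH:4]=[CH2:3]>>CC[C@:7]1(C)[N:2]=[N:6][CH2:3][C@H:4]1C=O`. One reactant is `CC[C:7](C)=[N+:2]=[N-:6]`, in which C7 carries an ethyl and a methyl group and is joined to N2, with N6 at the open end. The other reactant is `O=C[CH:4]=[CH2:3]`, where C3 is the methylene end and C4 carries the aldehyde group. What do you get when both new bonds are in place? You get `CC[C@:7]1(C)[N:2]=[N:6][CH2:3][C@H:4]1C=O`, a ring made of C7, N2, N6, C3 and C4. Read the drawn structures along that ring: C7-N2 drops to a single bond, and C4-C3 drops to a single bond too.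

At the saddle point the reacting atoms form a ring of five atoms, and the aldehyde's carbonyl group is s-trans to the reacting C4-C3 double bond. The saddle point and the minima on both sides of it were optimised once; every other level is a single point on those geometries.

Now the open questions. How high is the barrier? What number does each of the other levels give for it, and how does each differ from the geometry's own level?

You need a convention before any energy: the level is B3LYP-D3(BJ)/def2-SVP in the gas phase and the energies are given in electronic energy, unless something else is named; a barrier is counted from the separated molecules.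

For the height of the saddle point, the barrier in electronic energy above the separated molecules in the gas phase, always with the saddle point and the minima on both sides as optimised at B3LYP-D3(BJ)/def2-SVP, comes to 3.0 kcal/mol at B3LYP-D3(BJ)/def2-SVP, 10.2 kcal/mol at B3LYP/6-31G(d), 5.7 kcal/mol at B3LYP-D3(BJ)/def2-TZVP, 1.9 kcal/mol at PBE0-D3(BJ)/def2-SVP and 6.5 kcal/mol at ωB97M-V/def2-TZVP.

Next, the energy of the ring closure as a whole. The geometry's own level yields a reaction energy of -33.6 kcal/mol in electronic energy between the separate, relaxed molecules of the two sides at B3LYP-D3(BJ)/def2-SVP in the gas phase. Without the dispersion term in its name you find a reaction energy of -27.9 kcal/mol in electronic energy between the separate, relaxed molecules of the two sides at B3LYP/6-31G(d)//B3LYP-D3(BJ)/def2-SVP in the gas phase. Then comes a reaction energy of -28.6 kcal/mol in electronic energy between the separate, relaxed molecules of the two sides at B3LYP-D3(BJ)/def2-TZVP//B3LYP-D3(BJ)/def2-SVP in the gas phase. You also have a reaction energy of -42.1 kcal/mol in electronic energy between the separate, relaxed molecules of the two sides at PBE0-D3(BJ)/def2-SVP//B3LYP-D3(BJ)/def2-SVP in the gas phase. The remaining entry is a reaction energy of -40.1 kcal/mol in electronic energy between the separate, relaxed molecules of the two sides at ωB97M-V/def2-TZVP//B3LYP-D3(BJ)/def2-SVP in the gas phase.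

Now take the shifts of the barrier, in the same order of levels. Going from B3LYP-D3(BJ)/def2-SVP to B3LYP/6-31G(d)//B3LYP-D3(BJ)/def2-SVP, in electronic energy in the gas phase, raises the barrier, counted from the separated molecules, by 7.1 kcal/mol. Going from B3LYP-D3(BJ)/def2-SVP to B3LYP-D3(BJ)/def2-TZVP//B3LYP-D3(BJ)/def2-SVP, in electronic energy in the gas phase, raises the barrier, counted from the separated molecules, by 2.7 kcal/mol. Going from B3LYP-D3(BJ)/def2-SVP to PBE0-D3(BJ)/def2-SVP//B3LYP-D3(BJ)/def2-SVP, in electronic energy in the gas phase, lowers the barrier, counted from the separated molecules, by 1.1 kcal/mol. Going from B3LYP-D3(BJ)/def2-SVP to ωB97M-V/def2-TZVP//B3LYP-D3(BJ)/def2-SVP, in electronic energy in the gas phase, raises the barrier, counted from the separated molecules, by 3.4 kcal/mol.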